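`[CH2:9]=[N+:4]=[N-:6].COc1ccc([C:5]#[CH:1])cc1>>COc1ccc([C:5]2=[CH:1][N:6]=[N:4][CH2:9]2)cc1`

`[CH2:9]=[N+:4]=[N-:6].COC[C:5]#[CH:1]>>COC[C:5]1=[CH:1][N:6]=[N:4][CH2:9]1`

The two reactions shown share their class: either one, taken from left to right as drawn, is a 1,3-dipolar cycloaddition of a diazo compound to an alkyne.

The single change between the two structures is the group on C5: 4-methoxyphenyl in the 4-methoxyphenyl member, methoxymethyl in the methoxymethyl member. Left-hand side, both members: two separate molecules. One is the diazo compound, the chain C9, N4, N6, with a formal plus on N4 and a formal minus on N6. The other is the alkyne, with C5 triple-bonded to C1. Right-hand side, both members: one neutral molecule, with a ring of five atoms running C5, C1, N6, N4, C9 and back to C5.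

What the right-hand side has and the left-hand side has not: two new bonds, C9-C5 and N6-C1, which close the ring. No connection between two atoms is gone. C9-N4 drops to a single bond, C5-C1 is triple on the left and double on the right, and the formal charges on N4 and N6 are gone.

Placement of the group, same in both members: it is attached directly to C5, an atom whose bonds change. On the left that atom is the alkyne carbon; on the right it is the ring carbon carrying the new C9-C5 bond.

Only the level changes; the reaction energies stay electronic and in the gas phase; right-hand side less left-hand side, taken between the separate, relaxed molecules of the two sides: that is either member's reaction energy; the four numbers rest on the structures optimised at B3LYP-D3(BJ)/def2-SVP; reaction energies are ranked with their signs, the more negative being the lower, and not ranked at 1.0 kcal/mol or less apart.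

Taken at B3LYP/def2-SVP, the reaction energy is -49.9 kcal/mol in the 4-methoxyphenyl member's case and -51.3 kcal/mol in the methoxymethyl member's, so that the methoxymethyl member lies 1.4 kcal/mol lower.

The 4-methoxyphenyl member's reaction energy at B3LYP-D3(BJ)/def2-SVP amounts to -55.4 kcal/mol, the methoxymethyl member's to -55.6 kcal/mol; the two differ by 0.2 kcal/mol: too close to call.

The methoxymethyl member's reaction energy less the 4-methoxyphenyl member's equals the energy of an exchange on paper, in which the methoxymethyl member's reaction runs forwards and the 4-methoxyphenyl member's backwards.

The 4-methoxyphenyl member's reaction energy shifts by -5.5 kcal/mol between B3LYP/def2-SVP and B3LYP-D3(BJ)/def2-SVP; the methoxymethyl member's shifts by -4.3 kcal/mol; the difference reads -1.4 kcal/mol at B3LYP/def2-SVP and -0.2 kcal/mol at B3LYP-D3(BJ)/def2-SVP and so changes by 1.2 kcal/mol.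

The count for this class covers 566 pairs built from 491 reactions: a pair's difference changes by a median of 0.8 kcal/mol, against 6.8 kcal/mol for a reaction energy alone, both as sizes; in eight pairs out of ten the change is 1.6 kcal/mol or less; a lower member can be named at B3LYP/def2-SVP in 415 pairs: at B3LYP-D3(BJ)/def2-SVP the same member is lower in 372, the other in 7, and the call is too close in 36; this pair is one of the pairs counted for the class.

For one more pair from the class, take the difference as it stands at B3LYP/def2-SVP and use that value at B3LYP-D3(BJ)/def2-SVP: eight pairs out of ten stay within 1.6 kcal/mol; in 372 of the 415 ranked pairs the lower member stays the same; a difference changes by 0.8 kcal/mol in the median, a reaction energy on its own shifts by 6.8 kcal/mol: at least twice as much; the counts compare one setting with the other and give no verdict on either level.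

For this pair the rule is off by 1.2 kcal/mol, a miss within the 1.6 kcal/mol that covers eight pairs in ten; the ranking that can be given at B3LYP/def2-SVP, with the methoxymethyl member lower, is too close to call at B3LYP-D3(BJ)/def2-SVP.

How often such an estimate holds was counted on some computed cases of the class; for further cases it may hold less often.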